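In `[BH3-:6][NH3+:5]`, B6 and N5 are bonded to each other and each carries three hydrogens; H6 is one of those on B6, and H5 is one of those on N5. As drawn, B6 bears a formal negative charge and N5 a formal positive one. In `C/[N:8]=[CH:3]/C(C)(C)C`, C3 bears a tert-butyl group and one hydrogen, N8 bears a methyl group, and a double bond joins C3 and N8. The whole step, with its labels, is `[BH3-:6][NH3+:5].CC(C)(C)/[CH:3]=[N:8]/C>>[BH2:6][NH2:5].CC(C)(C)[CH2:3][NH:8]C`.

The step drawn here, read from left to right, is a transfer of two hydrogens from an amine borane to an imine.

Which bonds break? Two do, and both lie in the amine borane: H5-N5 breaks and B6-H6 breaks. The bond between B6 and N5 remains in place, so the two atoms stay in one molecule.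

Which bonds form? Two do, and each joins a hydrogen of the amine borane to an atom of the imine: H5-N8 is a new bond, and H6-C3 is a new bond. The hydrogen taken from nitrogen bonds to nitrogen, and the one taken from boron bonds to carbon.

What becomes of the double bond of the imine? C3-N8 drops to a single bond.

What is new in the products? In `[BH2:6][NH2:5]`, B6 and N5 each bear two hydrogens, and neither atom carries a formal charge. In `C[NH:8][CH2:3]C(C)(C)C`, C3 now bears two hydrogens, the tert-butyl group and N8, while N8 bears the former H5, the methyl group and C3.

Electronic energies in the gas phase, barriers from the separated molecules; both levels on geometries from B3LYP-D3(BJ)/def2-SVP. The barrier of this step: 4.8 kcal/mol at B3LYP-D3(BJ)/def2-SVP; 11.9 kcal/mol at ωB97M-V/def2-TZVP; the move, +7.1 kcal/mol. That move has a median of +7.1 kcal/mol in its class (52 steps computed alike) and runs from +6.5 kcal/mol to +8.6 kcal/mol in eight of ten: this step lies inside that span. The barrier at B3LYP-D3(BJ)/def2-SVP with the class's median added came within 1.5 kcal/mol of the barrier at ωB97M-V/def2-TZVP in eight of ten or more of these steps: allow for as much on a next step of the class. On this step itself 4.8 kcal/mol with the median added gives 11.9 kcal/mol, 0.0 kcal/mol from the 11.9 kcal/mol at ωB97M-V/def2-TZVP: within that allowance; with nothing added the two barriers lie 7.1 kcal/mol apart; this step is itself among the 52 steps counted.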